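In `CC(C)[C:1]([C-:5](C#N)[N+:6](c1ccccc1)=[CH2:4])=[O:7]>>CC(C)[C:1]1=[C:5](C#N)[N:6](c2ccccc2)[CH2:4][O:7]1`, one bond has to be made, C4-O7, and none has to be broken outright. C4 is the methylene carbon on N6, and O7 is the carbonyl oxygen on C1. N6-C4 drops to a single bond. C1-O7 drops to a single bond. C5-C1 rises to a double bond. The formal charges on N6 and C5 are gone from the drawn product, which has a five-membered ring and keeps the cyano group, the phenyl group and the isopropyl group.

As drawn, from left to right, this step is a ring closure of an acyl azomethine ylide to a 4-oxazoline.

What has to be known before a figure for this closure can be trusted? How high is the saddle point, in which kind of energy, counted from which structure? Does the answer stay put when those choices are changed? And where does the path end?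

A barrier is a number only once its terms are named. Throughout, unless something else is named, barriers are counted from the reactant at its lowest located minimum and given in electronic energy, in the gas phase, at ωB97M-V/def2-TZVP//B3LYP-D3(BJ)/def2-SVP. On that footing, the calculation places the saddle point at a barrier of 6.1 kcal/mol above the reactant at its lowest located minimum, in electronic energy at ωB97M-V/def2-TZVP//B3LYP-D3(BJ)/def2-SVP in the gas phase.

What happens once zero-point energy is included? The closure then shows a barrier of 6.5 kcal/mol above the reactant at its lowest located minimum, in electronic energy with zero-point energy at ωB97M-V/def2-TZVP//B3LYP-D3(BJ)/def2-SVP in the gas phase. And with enthalpy? Here the step has a barrier of 5.8 kcal/mol above the reactant at its lowest located minimum, in enthalpy at ωB97M-V/def2-TZVP//B3LYP-D3(BJ)/def2-SVP in the gas phase.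

The sceptic's next question concerns free energy. The harmonic treatment at the pressure reference brings a barrier of 7.9 kcal/mol above the reactant at its lowest located minimum, in free energy (harmonic, 1 atm) at ωB97M-V/def2-TZVP//B3LYP-D3(BJ)/def2-SVP in the gas phase. How much hangs on the low modes? Their separate treatment yields a barrier of 7.3 kcal/mol above the reactant at its lowest located minimum, in free energy (low modes after Grimme, 1 atm) at ωB97M-V/def2-TZVP//B3LYP-D3(BJ)/def2-SVP in the gas phase.

One choice remains among the kinds of energy. The standard state of a free energy for dissolved species is the reference concentration at which each species is taken to be present. On that reference, the harmonic treatment brings a barrier of 7.9 kcal/mol above the reactant at its lowest located minimum, in free energy (harmonic, 1 M) at ωB97M-V/def2-TZVP//B3LYP-D3(BJ)/def2-SVP in the gas phase. The low-mode treatment on the same reference yields a barrier of 7.3 kcal/mol above the reactant at its lowest located minimum, in free energy (low modes after Grimme, 1 M) at ωB97M-V/def2-TZVP//B3LYP-D3(BJ)/def2-SVP in the gas phase.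

Now keep the structures and ask what the choice of level does to the electronic energy. On the geometries optimised at B3LYP-D3(BJ)/def2-SVP, the saddle point's and those of the minima on both sides, the barrier in electronic energy above the reactant at its lowest located minimum in the gas phase comes to 7.1 kcal/mol at B3LYP-D3(BJ)/def2-SVP, 8.3 kcal/mol at M06-2X/6-311+G(d,p), 6.0 kcal/mol at PBE0-D3(BJ)/def2-SVP, 6.6 kcal/mol at ωB97X-D/def2-TZVP and 6.1 kcal/mol at ωB97M-V/def2-TZVP.

Each of the other levels can also be set against the level of the geometries. Going from B3LYP-D3(BJ)/def2-SVP to M06-2X/6-311+G(d,p)//B3LYP-D3(BJ)/def2-SVP, in electronic energy in the gas phase, raises the barrier, counted from the reactant at its lowest located minimum, by 1.2 kcal/mol. Likewise, going from B3LYP-D3(BJ)/def2-SVP to PBE0-D3(BJ)/def2-SVP//B3LYP-D3(BJ)/def2-SVP, in electronic energy in the gas phase, lowers the barrier, counted from the reactant at its lowest located minimum, by 1.1 kcal/mol. Finally, going from B3LYP-D3(BJ)/def2-SVP to ωB97X-D/def2-TZVP//B3LYP-D3(BJ)/def2-SVP, in electronic energy in the gas phase, moves the barrier, counted from the reactant at its lowest located minimum, by 0.5 kcal/mol: the two values count as about the same.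

Where does the closure lead?

The path shows a reaction energy of -8.8 kcal/mol between the minima at the two ends of the path, in electronic energy at B3LYP-D3(BJ)/def2-SVP in the gas phase.

The closure has a reaction energy of -14.0 kcal/mol between the minima at the two ends of the path, in electronic energy at ωB97M-V/def2-TZVP//B3LYP-D3(BJ)/def2-SVP in the gas phase.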